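`CC(=O)[C:7]#[N+:6][O-:9].C[C:5]#[C:2]c1cccnc1`

Which groups sit on the reacting atoms? C7 carries an acetyl group, its carbonyl carbon bonded directly to C7. C7 is triply bonded to N6, and N6 is bonded to O9; N6 bears a formal positive charge and O9 a formal negative charge. In the other molecule, C5 and C2 are the two ends of a triple bond. C5 carries a methyl group, and C2 carries a pyridine ring, attached through the ring carbon next but one to the ring nitrogen. The two ends of this alkyne therefore bear different groups.

What does the drawing make of these two molecules? `CC(=O)[C:7]#[N+:6][O-:9].C[C:5]#[C:2]c1cccnc1>>CC(=O)[c:7]1[n:6][o:9][c:2](-c2cccnc2)[c:5]1C`

The step drawn here, read from left to right, is a 1,3-dipolar cycloaddition of a nitrile oxide to an alkyne.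

Which atoms become bonded? Two bonds form: C7-C5 joins the acetyl-bearing carbon to the methyl-bearing alkyne carbon, and O9-C2 joins the oxygen to the alkyne carbon that bears the pyridine ring. The new ring is an isoxazole, in which O9 stands between N6 and C2, and C5 stands between C2 and C7.

What becomes of the triple bonds? C7-N6 and C5-C2, each drawn triple on the left, are ring bonds of the isoxazole on the right.

And the formal charges? Those on N6 and O9 are absent from the product as drawn, which carries no formal charge on any atom.

Nothing was optimised in a solvent model: the gas-phase geometries are kept, and the energy in such a model is computed on them as they are; each barrier stands above the separated molecules; the barriers told here are electronic energies, all at B3LYP-D3(BJ)/def2-SVP.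

This step has a barrier of 9.5 kcal/mol in the gas phase and one of 10.8 kcal/mol in a conductor-like polarizable continuum model of toluene; that makes a shift of +1.3 kcal/mol.

In the class as counted, 285 steps, the median shift of the barrier is +1.1 kcal/mol; eight of ten lie between +0.6 kcal/mol and +1.6 kcal/mol; this step is one of the counted; it lies within that span.

Should a further step of the class come up, to get the barrier in the conductor-like model of toluene, add 1.1 kcal/mol to the one in the gas phase, the margin being 0.5 kcal/mol, the farthest that the span runs from its median; what the margin covers is the shift's spread among the counted steps, not a model's error.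

Taking this step as the case, 9.5 kcal/mol plus 1.1 kcal/mol is 10.6 kcal/mol; in the conductor-like model of toluene the calculation finds 10.8 kcal/mol; the gap, 0.2 kcal/mol, lies inside the margin; without the 1.1 kcal/mol of the rule the gap is 1.3 kcal/mol.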